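`c1cc([C@H:6]([CH:8]=[CH2:7])[S:9][C:5]#[N:4])co1>>c1cc(/[CH:6]=[CH:8]/[CH2:7][N:4]=[C:5]=[S:9])co1`

`C1CCC([C@@H:6]([CH:8]=[CH2:7])[S:9][C:5]#[N:4])C1>>C1CCC(/[CH:6]=[CH:8]/[CH2:7][N:4]=[C:5]=[S:9])C1`

As drawn, from left to right, either reaction is a [3,3]-sigmatropic rearrangement of an allylic cyanate or thiocyanate to an isocyanate or isothiocyanate.

Only one thing differs between the two starting materials: the ring on C6, a 3-furyl group in the 3-furyl member and a cyclopentyl group in the cyclopentyl member. The furan ring of the 3-furyl group has four carbons and one oxygen; the cyclopentyl group is a saturated ring of five carbons. Apart from that ring, the two molecules are built alike. C6 carries a hydrogen, a vinyl group made of C8 and C7, and a thiocyanate group attached through sulfur S9, with C5 next to it and nitrogen N4 at the end, held to C5 by a triple bond. In both reactions N4-C7 forms and S9-C6 breaks in the same step, and the reacting atoms form a ring of six atoms at the transition state. In that step C6-C8 rises to a double bond and C8-C7 drops to a single bond. C5-S9 rises to a double bond, and the triple bond N4-C5 becomes a double bond. The changed ring stands directly on C6, an atom that loses a bond. Each product is an allylic isothiocyanate: C7 is now a methylene carrying N4, with C5 and S9 at the end of the chain, and the ring sits on the new alkene carbon C6, with the double bond drawn trans.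

Two barriers that lie 1.0 kcal/mol or less apart count as too close to call; all barriers here are electronic energies in the gas phase; each structure is the one optimised at B3LYP-D3(BJ)/def2-SVP, whatever the level of its energy; both members' barriers are counted from the reactant at its lowest located minimum. For the 3-furyl member the barrier at M06-2X/def2-TZVP is 21.0 kcal/mol, for the cyclopentyl member it is 23.8 kcal/mol; between the two lies a gap of 2.8 kcal/mol, the 3-furyl member being the lower. At ωB97M-V/def2-TZVP the barrier is 22.0 kcal/mol for the 3-furyl member and 24.8 kcal/mol for the cyclopentyl member, a gap of 2.8 kcal/mol with the 3-furyl member as the lower. Between M06-2X/def2-TZVP and ωB97M-V/def2-TZVP the two barriers move by +1.0 kcal/mol (the 3-furyl member) and +1.0 kcal/mol (the cyclopentyl member); the gap, the cyclopentyl member's barrier less the 3-furyl member's, stays at +2.8 kcal/mol: unchanged to the tenth. With 209 pairs of 152 reactions of this class counted, a barrier's move has a median size of 2.4 kcal/mol, a gap's move one of 0.2 kcal/mol, and eight of ten gaps move by no more than 0.3 kcal/mol; where the gap is called at M06-2X/def2-TZVP, in 141 pairs, the order holds at ωB97M-V/def2-TZVP in 136, turns in none and is too close to call in 5; this pair is one of those counted. With a further pair of the class in view, the gap at ωB97M-V/def2-TZVP is usually found within 0.3 kcal/mol of the gap at M06-2X/def2-TZVP; a barrier by itself moves by 2.4 kcal/mol in the median, at least twice as far as a gap (0.2 kcal/mol); the 0.3 kcal/mol comes from the spread of the gaps' moves and says nothing of the error of either level. Worked on this pair: a move of 0.0 kcal/mol, within the allowance of 0.3 kcal/mol; the order of the two holds, with the 3-furyl member the lower at M06-2X/def2-TZVP as at ωB97M-V/def2-TZVP.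

How often such an estimate holds was counted on some computed cases of the class; for further cases it may hold less often.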